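At the reactant end of the path nothing has been joined yet: the azide and the alkyne are two separate molecules, and the whole step is drawn as `COC(=O)C[N:9]=[N+:5]=[N-:2].COC(=O)C[C:4]#[CH:7]>>COC(=O)C[n:9]1[n:5][n:2][cH:7][c:4]1CC(=O)OC`. The step drawn here, read from left to right, is a 1,3-dipolar cycloaddition of an azide to an alkyne.

The azide is a chain of three nitrogens, N9, N5 and N2. N9 carries a methylene group, and that methylene is joined to a methyl ester group. N2 stands at the open end of the chain and is bonded to N5 alone. In the alkyne, C4 and C7 are the two carbons of the triple bond. C7 carries a hydrogen, and C4 carries a methylene group joined to a second methyl ester group.

Reading across to the right-hand side, two bonds form: N9-C4 and N2-C7. The product holds one five-membered ring, with three nitrogens and two carbons in it. N9 and C4 are neighbours in that ring, and each of them keeps its methylene group. N2 is bonded to C7, the carbon with the hydrogen.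

From here on the path is followed through the calculation. Unless something else is named, an energy here is an electronic energy at B3LYP-D3(BJ)/def2-SVP in the gas phase and a barrier is counted from the complex of the two partners. Bond orders are Wiberg bond orders in the IAO basis and charges are IAO charges.

Which lengths do N9-C4 and N2-C7 show as the path climbs, and what is the energy there? 25% of the way along the stretch of the path in which the bonds change, the electronic energy at B3LYP-D3(BJ)/def2-SVP in the gas phase lies 19.1 kcal/mol above the complex of the two partners; N9-C4 measures 2.28 Å (bond order 0.21), N2-C7 measures 2.19 Å (0.26).

Where does the transition state lie? The transition state is reached at 30% of the stretch of the path in which the bonds change.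

How high does the energy stand at that point? At the saddle point the calculation gives a barrier of 19.5 kcal/mol at B3LYP-D3(BJ)/def2-SVP in the gas phase, in electronic energy, above the complex of the two partners. Right beside it stands a barrier of 23.3 kcal/mol at ωB97M-V/def2-TZVP//B3LYP-D3(BJ)/def2-SVP in the gas phase, in electronic energy, above the complex of the two partners.

Is this transition state early or late? Early or late is judged here by the bond orders: on average the two forming bonds have come 23% of their way at the transition state (early under 40%, late over 60%), which makes it early; the place on the way, in per cent of the stretch, is a second measure.

The path runs in one stage.

What do N9-C4 and N2-C7 measure beyond the transition state, and where does the energy stand then? 76% of the way along the stretch of the path in which the bonds change, the electronic energy at B3LYP-D3(BJ)/def2-SVP in the gas phase lies 22.8 kcal/mol below the complex of the two partners; N9-C4 measures 1.75 Å (bond order 0.87), N2-C7 measures 1.57 Å (1.04). At 76% of that stretch the path is not yet at its end: the energy there lies 44.7 kcal/mol above the minimum at the product end of the path. For the step as drawn, the calculation arrives at a reaction energy of -67.5 kcal/mol at B3LYP-D3(BJ)/def2-SVP in the gas phase, in electronic energy, between the minima at the two ends of the path.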